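Take only what is drawn in `c1ccc(C(c2ccccc2)[S@H+:1][SiH2-:4])cc1>>c1ccc(C(c2ccccc2)[S:1][SiH3:4])cc1`. S1 carries H1, Si4 and a carbon bearing two phenyl rings, and it has a formal positive charge. Si4, with two hydrogens of its own beside the bond to sulfur, has a formal negative charge. On the right both formal charges are gone, and Si4 holds three hydrogens. The step drawn here, read from left to right, is a shift of a hydrogen from sulfur to silicon in the Lewis adduct of a silylene with a single thiol molecule, the second half of the insertion into the S-H bond, computed in the gas phase.

Two bonds are at stake: Si4-H1 forms and S1-H1 breaks. No bond to the carbon or its phenyl rings changes in the drawing. That leaves several things open. How far must H1 travel? Which of the two bonds has come further at the saddle point, and does the saddle point lie nearer reactant or product? Where does the charge go? How high is the climb, and where does the step end?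

Start with the distance. The reactant has S1-H1 at 1.35 Å at the reactant end of the path. The saddle point shows lengths of 1.68 Å for Si4-H1 and 1.60 Å for S1-H1 at the transition state, and the product end has Si4-H1 at 1.49 Å at the product end of the path. Lengths leave open how much of each bond survives there. By bond order is meant the Wiberg bond order in the IAO basis, by charge the IAO charge, at B3LYP-D3(BJ)/def2-SVP. The transition state carries an Si4-H1 bond order of 0.51 at the transition state and an S1-H1 bond order of 0.46. Put against the two ends of the path, Si4-H1 has covered 55% of the way to its product bond order, and S1-H1 has covered 54% of the way to its product bond order. Si4-H1 and S1-H1 are about equally far along at the transition state. Is Si4-S1, drawn single on both sides, a bystander? The optimised structure has an Si4-S1 bond order of 0.77 at the transition state. As for the position on the path, the transition state is central, and along the path the bonds change in one stage.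

Formal charges are bookkeeping; what does the calculation put on the two heavy atoms? The path starts with 0.20 e on S1 at the reactant end of the path and passes through -0.03 e on S1 at the transition state. At the silicon end it starts with -0.08 e on Si4 at the reactant end of the path and passes through 0.15 e on Si4 at the transition state.

The energies come now. The level is ωB97M-V/def2-TZVP//B3LYP-D3(BJ)/def2-SVP in the gas phase, the energies are given in free energy (low modes after Grimme, 1 M) and a barrier is counted from the minimum at the reactant end of the path, unless something else is named. How high, then, is the climb? The calculation gives a barrier of 16.3 kcal/mol at ωB97M-V/def2-TZVP//B3LYP-D3(BJ)/def2-SVP in the gas phase, in free energy (low modes after Grimme, 1 M), above the minimum at the reactant end of the path. And the other end of the step? It closes with a reaction energy of -44.8 kcal/mol at ωB97M-V/def2-TZVP//B3LYP-D3(BJ)/def2-SVP in the gas phase, in free energy (low modes after Grimme, 1 M), between the minima at the two ends of the path.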